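Notes on this one, for later. The forecaster saw the structures, the bonds that change, the level, the medium and the question, and it saw no number from the calculation.

The step as drawn: `CCC(=O)c1cccc[n:5]1.C[C:6]1(C(F)(F)F)[O:1][O:7]1>>CCC(=O)c1cccc[n+:5]1[O-:1].C[C:6](C(F)(F)F)=[O:7]`.

The step drawn here, read from left to right, is an oxidation of a pyridine at nitrogen to its N-oxide by a dioxirane.

Partner A is `CCC(=O)c1cccc[n:5]1`, which bears N5, and partner B is `C[C:6]1(C(F)(F)F)[O:1][O:7]1`, which bears O1, C6 and O7.

Reading the drawing first: N5 is the ring nitrogen of partner A, and the propionyl group stands on the ring carbon next to it. In partner B, O1 and O7 are bonded to each other and to C6, and C6 also carries a methyl group and the trifluoromethyl group. N5-O1 forms, O1-O7 and O1-C6 break, and O7-C6 rises to a double bond.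

The forecaster pictured the nitrogen lone pair attacking O1. It reasoned that the step would trade a weak peroxide bond for a strong carbonyl and a new nitrogen-oxygen bond. It expected a strongly exothermic step on a weak bond to have an early transition state. The trifluoromethyl group should make the ring oxygens more electrophilic, and that should lower the barrier. The forecaster judged that the propionyl group would make the nitrogen a somewhat poorer nucleophile. It reasoned that this would partly cancel the help from the trifluoromethyl group, and its barrier estimate came from that balance. For the geometry, the forecaster expected the peroxide bond to do most of the work at the transition state. O1-O7 should be stretched well beyond its normal length, and N5-O1 should still be long. O1-C6 should stay close to a normal single bond, since its cleavage should come only once the peroxide bond has opened. With one breaking bond moderately stretched and the other essentially intact, the transition state should lie early.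

Now the calculation, energies first. Unless something else is named, barriers are counted from the separated molecules and given in electronic energy, in the gas phase, at ωB97M-V/def2-TZVP//B3LYP-D3(BJ)/def2-SVP. Across the whole step the calculation has a reaction energy of -24.6 kcal/mol at ωB97M-V/def2-TZVP//B3LYP-D3(BJ)/def2-SVP in the gas phase, in electronic energy, between the separate, relaxed molecules of the two sides. On to the climb: with the saddle point and the minima on both sides kept as optimised at B3LYP-D3(BJ)/def2-SVP, the barrier in electronic energy above the separated molecules in the gas phase comes to 4.0 kcal/mol at B3LYP-D3(BJ)/def2-SVP, 16.1 kcal/mol at M06-2X/6-311+G(d,p), 18.5 kcal/mol at M06-2X/6-31G(d), 16.5 kcal/mol at ωB97X-D/def2-TZVP and 16.8 kcal/mol at ωB97M-V/def2-TZVP. The blind forecast of 13.0 kcal/mol for the barrier in electronic energy above the separated molecules at ωB97M-V/def2-TZVP//B3LYP-D3(BJ)/def2-SVP in the gas phase was 3.8 kcal/mol too low.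

Next, the saddle point itself, which has a single imaginary frequency of 395i cm-1. The peroxide bond starts as O1-O7 at 1.50 Å at the reactant end of the path and appears in the saddle structure as O1-O7 at 1.94 Å at the transition state. The forecast of 1.90 Å for O1-O7 was 0.04 Å too short, which counts as a hit. The other ring bond starts as O1-C6 at 1.38 Å at the reactant end of the path and appears there as O1-C6 at 1.46 Å at the transition state. The forecast of 1.47 Å for O1-C6 was 0.01 Å too long, which counts as a hit. The incoming bond shows N5-O1 at 1.81 Å, on its way to N5-O1 at 1.27 Å at the product end of the path.

Then the electrons. Bond orders are Wiberg bond orders in the IAO basis and charges are IAO charges, at B3LYP-D3(BJ)/def2-SVP. On the frontier orbitals, the gap from the HOMO of partner A to the LUMO of partner B at B3LYP-D3(BJ)/def2-SVP, 5.4 eV, is smaller than the gap from the HOMO of partner B to the LUMO of partner A at B3LYP-D3(BJ)/def2-SVP, 6.3 eV. As for charge flow, partner A has given up 0.48 e of charge at the transition state, and partner B has taken up 0.48 e of charge at the transition state.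

Last question for these notes: how far have the bonds come at the saddle point? The structure has N5-O1 with a bond order of 0.50 at the transition state, O1-O7 with a bond order of 0.44 and O1-C6 with a bond order of 0.81. O1-O7 has made 55% of its change in bond order, and N5-O1 has made 40% of its change in bond order. O1-C6 has made 14% of its change in bond order. On average the three forming and breaking bonds stand at 36% of their change in bond order. The blind forecast that the transition state would be early holds: this is an early transition state.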